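`CC(C)/[N:1]=[CH:7]/[O:5][c:6]1ccccc1>>CC(C)[N:1]([CH:7]=[O:5])[c:6]1ccccc1`, the isopropyl member; `Fc1ccccc1/[N:1]=[CH:7]/[O:5][c:6]1ccccc1>>Fc1ccccc1[N:1]([CH:7]=[O:5])[c:6]1ccccc1`, the 2-fluorophenyl member.

Read from left to right, both reactions drawn here are of one class: each is a Chapman rearrangement.

The single change between the two structures is the group on N1: an isopropyl group in the isopropyl member, a 2-fluorophenyl ring in the 2-fluorophenyl member. The rest of the two reactants is drawn alike. Each is a phenyl imidate of formic acid. C7 carries one hydrogen, a double bond to N1 and a single bond to O5, and O5 is bonded to C6, a carbon of an unsubstituted phenyl ring.

Same bond changes in both reactions: the phenyl ring migrates from O5 to N1. The C6-N1 bond forms and the C6-O5 bond breaks. As drawn, O5-C7 rises to a double bond and C7-N1 drops to a single bond.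

Where the change sits: directly on a reacting atom. N1 is the atom that gains the bond to C6, and the varied group is attached right there. In the isopropyl member, N1 is bonded to the branching carbon of the isopropyl group, the one carrying two methyl groups. In the 2-fluorophenyl member, N1 is bonded to a ring carbon, and the fluorine stands on the ring carbon next to that one.

Both products are formamides, with C7 as the formyl carbon. N1 carries C7, the migrated phenyl ring and the varied group, isopropyl in one product and 2-fluorophenyl in the other.

One set of geometries, from the gas phase, serves both media; no lower barrier is named where the two lie within 1.0 kcal/mol; all barriers here are electronic energies from one level, B3LYP-D3(BJ)/def2-SVP; the two barriers have the same kind of zero: the reactant at its lowest located minimum.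

For the isopropyl member the barrier in the gas phase is 45.5 kcal/mol, for the 2-fluorophenyl member it is 43.1 kcal/mol: the 2-fluorophenyl member has the lower barrier, by 2.4 kcal/mol.

The isopropyl member's barrier stands at 44.0 kcal/mol and the 2-fluorophenyl member's at 42.7 kcal/mol in a conductor-like polarizable continuum model of toluene; between the two lies a gap of 1.3 kcal/mol, the 2-fluorophenyl member being the lower.

The isopropyl member's barrier moves by -1.5 kcal/mol from the gas phase to the conductor-like model of toluene, the 2-fluorophenyl member's by -0.4 kcal/mol; the gap, the 2-fluorophenyl member's barrier less the isopropyl member's, goes from -2.4 kcal/mol to -1.3 kcal/mol: a move of 1.1 kcal/mol.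

Over 178 counted pairs, made of 132 reactions of this class, barriers move by 1.1 kcal/mol in the median, gaps by 0.4 kcal/mol, each taken without its sign; in eight of ten pairs the gap moves by 0.8 kcal/mol at most; 99 of the pairs have a gap that is called in the gas phase: in the conductor-like model of toluene the order is kept in 85 of these, turned round in none and too close to call in 14; the count takes in this pair too.

When a further pair of the class is taken up, take the gap in the gas phase as the estimate of the gap in the conductor-like model of toluene, usually to within 0.8 kcal/mol; the barriers themselves move at least twice as far: 1.1 kcal/mol in the median against 0.4 kcal/mol; these numbers are on the change of medium alone, not on how true the continuum model is.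

With 1.1 kcal/mol, the move of this pair's gap lies beyond the allowance of 0.8 kcal/mol; the order of the two holds, with the 2-fluorophenyl member the lower in the gas phase as in the conductor-like model of toluene.

How often such an estimate holds was counted on some computed cases of the class; for further cases it may hold less often.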